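On seeing the structures, the forecaster pictured a fragmentation in which a closed ring of six reacting atoms would let the bonding shift around in a single motion.

What do the drawn structures show? The reactant is `[H]/N=[CH:4]/[NH:7][CH2:3][C:9](C)(C)[CH3:8]`. On the product side stand three molecules: `C[C:9](C)=[CH2:8]`, `[NH:7]=[CH2:3]` and `N=[CH2:4]`. Between the two pictures C4-H8 forms, and C8-H8, C9-C3 and N7-C4 break. C9-C8 rises to a double bond, and C3-N7 rises to a double bond as well. The six atoms H8, C8, C9, C3, N7 and C4 make up the ring of the transition state.

What would set the height of the barrier? The forecaster reasoned that the hydrogen would have to come off an unactivated methyl group, so that its bond to carbon should be strong. It reasoned that the carbon-carbon bond to be cut would be an ordinary alkane-type bond. The amidine carbon-nitrogen bond was thought to carry some double-bond character, and the forecaster expected it to resist stretching. The forecaster argued that three bonds would need to be weakened before the new pi bonds could give anything back. In the forecaster's view the two methyl groups on C9 would help only slightly, by stabilising the developing alkene. From all this the forecaster concluded that the barrier should be high, and it named a figure for it.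

Where would the transition state lie? The forecaster assumed that the three fragments would not recover the energy of the lost bonds, so that the saddle point should look like the products. It therefore expected H8 to stand fairly close to C4 there, and it expected the bond between N7 and C4 to be well stretched. It gave a length for each of the two.

What does the geometry at the saddle point look like? The calculation gives C4-H8 at 1.18 Å and C8-H8 at 1.72 Å and C9-C3 at 2.24 Å and N7-C4 at 1.55 Å at the transition state.

How far has each bond changed there? A word on the measures: charges are IAO charges and bond orders are Wiberg bond orders in the IAO basis, at B3LYP-D3(BJ)/def2-SVP on the data set's geometries. On the hydrogen's new bond and the amidine bond: C4-H8 has made 76% of its change in bond order at the transition state, and N7-C4 has made 32% of its change in bond order. On the other two breaking bonds: C8-H8 has made 79% of its change in bond order, and C9-C3 has made 66% of its change in bond order. Across the set, the four forming and breaking bonds have made 63% of their change in bond order on average. For the amidine bond the calculation gives a bond order of 0.82 for N7-C4. For the remaining two bonds of the ring it gives a bond order of 1.51 for C9-C8 and a bond order of 1.48 for C3-N7.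

How high is the barrier? For what comes next, energies are given in electronic energy at B3LYP-D3/TZVP in the gas phase, unless something else is named, and a barrier is counted from the reactant as the data set optimised it on its own. The energies are the RGD1 data set's own, at B3LYP-D3/TZVP; the set assigned the saddle point to this reaction with a trained classifier and reports no path followed from it at a DFT level; bond orders and charges are ours, at B3LYP-D3(BJ)/def2-SVP on the data set's geometries. The calculation gives a barrier in electronic energy at B3LYP-D3/TZVP in the gas phase (above the reactant as the data set optimised it on its own) that comes to 93.5 kcal/mol. Between the two sides it gives a reaction energy of 53.7 kcal/mol in electronic energy at B3LYP-D3/TZVP in the gas phase (between the molecules of the two sides, each as the data set optimised it on its own). For the way back it gives a reverse barrier in electronic energy at B3LYP-D3/TZVP in the gas phase (above the separate products, each as the data set optimised it on its own) that comes to 39.8 kcal/mol.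

What became of each item? On the barrier: the blind forecast of 52.0 kcal/mol for the barrier in electronic energy at B3LYP-D3/TZVP in the gas phase (above the reactant as the data set optimised it on its own) came out 41.5 kcal/mol too low. On the position of the saddle point: the blind forecast that the transition state would be late holds: the transition state is late. On the hydrogen's new bond: the blind forecast of 1.40 Å for C4-H8 at the transition state came out 0.22 Å too long. On the amidine bond: the forecast of 1.95 Å for N7-C4 came out 0.40 Å too long.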